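On seeing the two molecules, the forecaster thought of a cycloaddition in which a three-atom unit closes onto an alkene. It reasoned that two pi bonds would be traded for two sigma bonds, so the step should release much energy. On that ground the forecaster expected an early transition state, in which both new contacts would still be long.

Which contact would be the more advanced? The forecaster reasoned that the phenyl group would make the carbon end of the three-atom unit the nucleophilic one, and that it would stabilise the partial bond growing there. It thought the unsubstituted end of the alkene would be the more open and more electrophilic site. The methoxymethyl group was thought to get in the way of the incoming nitrogen, so bonding at the substituted carbon should trail. The carbon-carbon contact was therefore expected to be clearly the shorter of the two.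

How high would the climb be? The forecaster argued that an alkene without activation would keep the frontier gap wide, and that giving up part of the phenyl conjugation would add to the cost. Against this the forecaster judged the three-atom unit to be soft and reactive, and it expected an intermediate height counted from the complex.

Now the structures with their labels. To name the molecules, partner A is `[N-:4]=[N+:6]=[CH:5]c1ccccc1`, which bears N4, C5 and N6, and partner B is `[CH2:7]=[CH:9]COC`, which bears C7 and C9. The whole change reads `c1ccc([CH:5]=[N+:6]=[N-:4])cc1.COC[CH:9]=[CH2:7]>>COC[C@@H:9]1[N:4]=[N:6][C@H:5](c2ccccc2)[CH2:7]1`. C5-C7 forms and N4-C9 forms, and the product `COC[C@H]1C[C@@H](c2ccccc2)N=N1` is a five-membered ring as drawn.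

What does the saddle point look like? In the optimised structure the reacting atoms form a ring of five atoms, and the vibrational analysis has a single imaginary frequency of 453i cm-1. The carbon-carbon contact appears as a C5-C7 distance of 2.23 Å at the transition state. The forecast of 2.20 Å for C5-C7 is 0.03 Å shorter than the calculated value and counts as a hit.

The nitrogen end comes next, where the same geometry has an N4-C9 distance of 2.25 Å. On this second distance, the forecast of 2.55 Å for N4-C9 is 0.30 Å longer than the calculated value. The two contacts are thus closer in length than the forecaster expected when it guessed that C5-C7 would be clearly the shorter.

How far have the two bonds come? A convention is needed here: by bond order is meant the Wiberg bond order in the IAO basis, by charge the IAO charge, at B3LYP-D3(BJ)/def2-SVP. By that count, C5-C7 has made 36% of its change in bond order at the transition state, and N4-C9 has made 31% of its change in bond order. Set side by side, the bond order of C5-C7 at the transition state, 0.35, and that of N4-C9, 0.30, are about the same. The calculation also assigns a synchronicity of 0.93 at the transition state. As to where the saddle point lies on the path, the blind forecast that the transition state would be early holds: the saddle point is early.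

What do the energies say? For all of them, the level is ωB97M-V/def2-TZVP//B3LYP-D3(BJ)/def2-SVP in the gas phase and the energies are given in electronic energy, unless something else is named; a barrier is counted from the complex of the two partners. Between its end points the path has a reaction energy in electronic energy between the minima at the two ends of the path at ωB97M-V/def2-TZVP//B3LYP-D3(BJ)/def2-SVP in the gas phase that comes to -32.9 kcal/mol. The cost of reaching the saddle point can be split between the molecules: the 19.9 kcal/mol of electronic energy to distort partner A, the 7.5 kcal/mol of electronic energy to distort partner B and the electronic interaction energy of -17.9 kcal/mol between them add up to the barrier of 9.5 kcal/mol in electronic energy above the separated molecules at B3LYP-D3(BJ)/def2-SVP in the gas phase. The climb itself comes out as a barrier of 20.3 kcal/mol in electronic energy above the complex of the two partners at ωB97M-V/def2-TZVP//B3LYP-D3(BJ)/def2-SVP in the gas phase. Against that height, the blind forecast of 17.0 kcal/mol for the barrier in electronic energy above the complex of the two partners at ωB97M-V/def2-TZVP//B3LYP-D3(BJ)/def2-SVP in the gas phase lies 3.3 kcal/mol under the calculated value.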